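The reacting atoms of `C[C:5]#[N+:8][N-:7]/[C:9](C)=[N:2]/c1ccc(Cl)cc1>>C[c:5]1[n:8][n:7][c:9](C)[n:2]1-c1ccc(Cl)cc1` carry a methyl group on C5 and a para-chlorophenyl group on N2, and a second methyl group sits on C9, next to N2. As drawn, from left to right, this step is a ring closure of an N-imidoyl nitrile imine to a 4H-1,2,4-triazole. The reactant is an open chain of five atoms, running C5, N8, N7, C9, N2, and it is neutral overall, with a formal positive charge on N8 and a formal negative charge on N7. C5 is triply bonded to N8, N7 is singly bonded to C9, and C9 is doubly bonded to N2. The two ends of this chain are C5 and N2, and these are the atoms that bond to each other: C5-N2 forms, the one new bond of the step. In the drawing, C5-N8 drops from a triple to a double bond, N7-C9 rises to a double bond, and C9-N2 drops to a single bond. The product holds a new five-membered ring of three nitrogen atoms and two carbon atoms. In that ring N2 is bonded to both carbon atoms and to the aryl group, and the adjacent atoms N7 and N8 carry no formal charge. One level throughout, B3LYP-D3(BJ)/def2-SVP, geometries and harmonic frequencies included; 298.15 K, an ideal gas at 1 atm; in this class one molecule passes through the saddle point; each barrier is taken from the reactant at its lowest located minimum. The Gibbs free energy of activation is the electronic barrier plus the changes in zero-point energy and thermal enthalpy, plus the entropy term, which is minus the temperature times the change in entropy. This step's barrier goes from 5.2 kcal/mol in electronic energy to 5.8 kcal/mol in free energy: by +0.6 kcal/mol. +1.6 kcal/mol is the entropy term by itself: translation and nearly all rotation of the single molecule carry through to the saddle point unchanged. Four in five of 33 counted steps of the class show a correction from +0.4 kcal/mol to +1.2 kcal/mol, median +0.7 kcal/mol; this step's correction lies inside that range. An estimate for a further step of the class: its electronic barrier and 0.7 kcal/mol on top, give or take 0.5 kcal/mol; at least four counted steps in five bear that out. Checked on this step itself: 5.9 kcal/mol from the rule, 5.8 kcal/mol from the calculation, a distance of 0.1 kcal/mol, inside the margin.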